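The nitrile oxide `CC(C)[C:5]#[N+:7][O-:4]` carries an isopropyl group on C5, with N7 in the middle of the dipole and O4 at its other end. It adds to two alkynes, `CC#CSC` and `CC#CBr`, as drawn in `CC(C)[C:5]#[N+:7][O-:4].CS[C:6]#[C:8]C>>CS[c:6]1[c:5](C(C)C)[n:7][o:4][c:8]1C` and `CC(C)[C:5]#[N+:7][O-:4].C[C:8]#[C:6]Br>>CC(C)[c:5]1[n:7][o:4][c:8](C)[c:6]1Br`. In both alkynes a methyl group sits on C8. The one change is the group on C6: methylthio in one member, bromo in the other. Two bonds form, C5-C6 and O4-C8, and a ring of five atoms closes in the product. The varied group therefore stands directly on an atom that gains a bond, and that new bond is made to the carbon bearing the isopropyl group.

From the structures one would expect bromine on C6 to be compact and a weak lone-pair donor, and it should leave the alkyne a reasonably good acceptor. The forecaster reasoned that sulfur would donate strongly into the triple bond and would push nucleophilic character onto C8. The forecaster judged that this polarization would be mismatched with the bonds to be made and that the mismatch would raise the barrier. The forecaster argued that a methylthio group on C6 would bring more compression and more distortion of the alkyne. The forecaster concluded that the bromo member would have the lower barrier and that a gap would separate the two members.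

Unless something else is named, an energy here is an electronic energy at ωB97M-V/def2-TZVP on geometries from B3LYP-D3(BJ)/def2-SVP in the gas phase and a barrier is counted from the separated molecules. On the order of the two members: the blind forecast that the bromo member would have the lower barrier does not hold: the barrier in electronic energy above the separated molecules at ωB97M-V/def2-TZVP//B3LYP-D3(BJ)/def2-SVP in the gas phase for the methylthio member, 13.2 kcal/mol, is lower than that for the bromo member, 14.4 kcal/mol. The blind forecast of 2.5 kcal/mol for the gap by which the bromo member would lie below the other, both barriers taken in electronic energy above the separated molecules at ωB97M-V/def2-TZVP//B3LYP-D3(BJ)/def2-SVP in the gas phase, came out 3.7 kcal/mol too large. From one member to the other, the barrier in electronic energy above the separated molecules at ωB97M-V/def2-TZVP//B3LYP-D3(BJ)/def2-SVP in the gas phase of the methylthio member lies 1.2 kcal/mol below that of the bromo member.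

The transition states come next. By bond order is meant the Wiberg bond order in the IAO basis, by charge the IAO charge, at B3LYP-D3(BJ)/def2-SVP. The bond to ask about is C5-C6, at the carbon that carries the varied group; O4-C8 stands at the other alkyne carbon. At the transition state of the methylthio member, C5-C6 and O4-C8 are about equally far along, and C5-C6 and O4-C8 are about equally far along at the transition state of the bromo member. The two members are about the same in the share of its change in bond order that C5-C6 has made, the share of its change in bond order that O4-C8 has made, the charge on C5 and the charge on O4, all at the transition state. The transition state is early in both members.

The atom that bears the varied group comes into view through its charge: the charge on C6 at the transition state of the bromo member, -0.24 e, is more positive than that at the transition state of the methylthio member, -0.27 e. On the other alkyne carbon, the calculation has a charge of -0.01 e on C8 at the transition state of the methylthio member and a charge of 0.01 e on C8 at the transition state of the bromo member.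

The step ends in the ring products `CSc1c(C(C)C)noc1C` and `Cc1onc(C(C)C)c1Br`, and for these the reaction energy in electronic energy between the separate, relaxed molecules of the two sides at ωB97M-V/def2-TZVP//B3LYP-D3(BJ)/def2-SVP in the gas phase for the bromo member, -88.7 kcal/mol, is lower than that for the methylthio member, -84.9 kcal/mol. A second pair of barriers closes the comparison: the barrier in electronic energy above the separated molecules at B3LYP-D3(BJ)/def2-SVP in the gas phase for the methylthio member, 8.9 kcal/mol, is lower than that for the bromo member, 10.0 kcal/mol.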